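What could the forecaster see? The structures, the bonds that change, the level and the medium. What could it not see? Any number from the calculation. You start from the same place, with the step as drawn: `C[C:5]1=[C:9](c2ccc(C#N)cc2)[CH2:7][CH:11]=[CH:3][CH2:8]1>>C[c:5]1[c:9](-c2ccc(C#N)cc2)[cH:7][cH:11][cH:3][cH:8]1.[H][H]`.

The step drawn here, read from left to right, is a loss of dihydrogen from a cyclohexa-1,4-diene to an arene.

Read the structures with me. The reactant, `C[C:5]1=[C:9](c2ccc(C#N)cc2)[CH2:7][CH:11]=[CH:3][CH2:8]1`, has a six-membered carbon ring, and going round it you meet C5, C9, C7, C11, C3 and C8. C5 bears the methyl group, and C9 bears the aryl ring with the cyano group. C5-C9 and C3-C11 are the drawn double bonds, while C7 and C8 are the methylene carbons. Which bonds must change? H7-C7 and C8-H8 break, and H7-H8 forms.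

Now follow the forecaster. It reasoned that the gain of the arene ring would drive the step. It also reasoned that two carbon-hydrogen bonds, which it mistook for strong ones though they are doubly allylic and weak for carbon-hydrogen bonds, would have to break largely before the forming hydrogen-hydrogen bond could pay anything back. What about the substituents? The forecaster thought that the aryl group would extend conjugation with the forming benzene ring and would trim the barrier slightly. The methyl group was expected to do next to nothing. The forecaster concluded that the two groups should shift the barrier only slightly.

And the geometry at the top? The forecaster pictured each hydrogen sitting between its carbon and its partner. The forming bond was expected to be stretched beyond its final length and yet clearly bonding. The forecaster reasoned that bond breaking and bond making would nearly balance. It also reasoned that the ring would be only partly aromatic. It concluded that the transition state would be central.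

Now to the calculation. Unless something else is named, an energy here is a free energy (low modes after Grimme, 1 M) at ωB97M-V/def2-TZVP on geometries from B3LYP-D3(BJ)/def2-SVP in the gas phase, and a barrier is counted from the reactant at its lowest located minimum.

What does the whole step release? The calculation arrives at a reaction energy of -10.1 kcal/mol in free energy (low modes after Grimme, 1 M) between the separate, relaxed molecules of the two sides at ωB97M-V/def2-TZVP//B3LYP-D3(BJ)/def2-SVP in the gas phase. And the top of the climb? Computed, the step has a barrier in free energy (low modes after Grimme, 1 M) above the reactant at its lowest located minimum at ωB97M-V/def2-TZVP//B3LYP-D3(BJ)/def2-SVP in the gas phase that comes to 45.9 kcal/mol. The blind forecast of 41.0 kcal/mol for the barrier in free energy (low modes after Grimme, 1 M) above the reactant at its lowest located minimum at ωB97M-V/def2-TZVP//B3LYP-D3(BJ)/def2-SVP in the gas phase lies 4.9 kcal/mol under the calculated value.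

Take the new bond next. Dihydrogen leaves with H7-H8 at 0.76 Å at the product end of the path, and the optimised saddle point has H7-H8 at 1.03 Å at the transition state. The forecast of 1.00 Å for H7-H8 is 0.03 Å shorter than the calculated value and counts as a hit.

Then the bonds that break. You begin with H7-C7 at 1.11 Å at the reactant end of the path, and the saddle point has H7-C7 at 1.51 Å at the transition state. The forecast of 1.48 Å for H7-C7 is 0.03 Å shorter than the calculated value and counts as a hit. What of the other methylene carbon? H7-C7 at the transition state, 1.51 Å, and C8-H8, 1.51 Å, are about the same.

How does the molecule cross the top? The path runs in one stage, and the saddle point carries a single imaginary frequency of 1421i cm-1. In that mode, H7-H8 makes up 46% of the stretching of the three forming and breaking bonds in the imaginary mode.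

Now the electrons. By bond order is meant the Wiberg bond order in the IAO basis, by charge the IAO charge, at B3LYP-D3(BJ)/def2-SVP. Look at H7 first, with a charge of 0.14 e on H7 at the reactant end of the path beside a charge of 0.03 e on H7 at the transition state. Its carbon has a charge of -0.24 e on C7 at the reactant end of the path beside a charge of -0.16 e on C7 at the transition state. Around the ring you read a C7-C9 bond order of 1.15, a C5-C8 bond order of 1.16 and a C9-C5 bond order of 1.60.

How far has each changing bond come? H7-H8 has made 43% of its change in bond order; H7-C7 has made 51% of its change in bond order; C8-H8 has made 51% of its change in bond order. At the transition state, C8-H8 and H7-C7 are about equally far along, and along the path C8-H8 and H7-C7 change together. And the three as a group? On average the three forming and breaking bonds stand at 48% of their change in bond order at the transition state. The blind forecast that the transition state would be central holds: the transition state is central.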